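`C[n:8]1[n:7][n:9][c:6](-c2ccccc2-c2ccc(Cl)cc2)[n:1]1`

Look at the ring as drawn. It has five members, four nitrogens and one carbon. A methyl group sits on N8, and C6 carries a phenyl ring with a chlorophenyl group at its ortho position. N1 links C6 to N8, while N7 and N9 form the other route between those two atoms.

Here is the reaction: `C[n:8]1[n:7][n:9][c:6](-c2ccccc2-c2ccc(Cl)cc2)[n:1]1>>C[N-:8][N+:1]#[C:6]c1ccccc1-c1ccc(Cl)cc1.[N:7]#[N:9]`.

As drawn, from left to right, this step is a loss of dinitrogen from a 2,5-disubstituted tetrazole to a nitrile imine.

Which bonds go? C6-N9 breaks and N8-N7 breaks, and N7 and N9 leave as a molecule of their own. The chain of N8, N1 and C6 remains, drawn with a negative charge on N8 and a positive charge on N1.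

What would you expect from the structures alone? The forecaster reasoned that breaking two ring bonds at once would cost a lot before the new nitrogen triple bond is complete. The forecaster judged that the products would pair a very stable dinitrogen molecule with a high-energy nitrile imine, and that the lost ring stabilisation would outweigh the new triple bond. The step should therefore be uphill.

So how high is the barrier? Settle first what you are counting. Barriers are counted from the reactant at its lowest located minimum; unless something else is named they are given in electronic energy, in the gas phase, at ωB97M-V/def2-TZVP//B3LYP-D3(BJ)/def2-SVP.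

The calculation arrives at a 50.5 kcal/mol barrier in electronic energy above the reactant at its lowest located minimum at ωB97M-V/def2-TZVP//B3LYP-D3(BJ)/def2-SVP in the gas phase.

The blind forecast of 38.0 kcal/mol for the barrier in electronic energy above the reactant at its lowest located minimum at ωB97M-V/def2-TZVP//B3LYP-D3(BJ)/def2-SVP in the gas phase lies 12.5 kcal/mol under the calculated value.

Does that number depend on the method? Keep the geometries and vary the level: on the geometries optimised at B3LYP-D3(BJ)/def2-SVP, the saddle point's and those of the minima on both sides, the barrier in electronic energy above the reactant at its lowest located minimum in the gas phase comes to 42.0 kcal/mol at B3LYP-D3(BJ)/def2-SVP, 41.3 kcal/mol at B3LYP/6-31G(d), 49.2 kcal/mol at M06-2X/def2-TZVP, 50.4 kcal/mol at ωB97X-D/def2-TZVP and 50.5 kcal/mol at ωB97M-V/def2-TZVP.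

Now set each one against the level of the geometries. Set against B3LYP-D3(BJ)/def2-SVP, B3LYP/6-31G(d)//B3LYP-D3(BJ)/def2-SVP moves the barrier, counted from the reactant at its lowest located minimum, by 0.7 kcal/mol, which counts as about the same, both in electronic energy in the gas phase. Next, set against B3LYP-D3(BJ)/def2-SVP, M06-2X/def2-TZVP//B3LYP-D3(BJ)/def2-SVP raises the barrier, counted from the reactant at its lowest located minimum, by 7.2 kcal/mol, both in electronic energy in the gas phase. Then, set against B3LYP-D3(BJ)/def2-SVP, ωB97X-D/def2-TZVP//B3LYP-D3(BJ)/def2-SVP raises the barrier, counted from the reactant at its lowest located minimum, by 8.4 kcal/mol, both in electronic energy in the gas phase.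

What does a surrounding continuum do to the climb? Going from the gas phase to a conductor-like polarizable continuum model of toluene at B3LYP-D3(BJ)/def2-SVP, in electronic energy, raises the barrier, counted from the reactant at its lowest located minimum, by 2.0 kcal/mol, and going from the gas phase to the SMD (solvation model based on density) continuum model of toluene at B3LYP-D3(BJ)/def2-SVP, in electronic energy, raises the barrier, counted from the reactant at its lowest located minimum, by 2.5 kcal/mol. The second solvent takes its turn: going from the gas phase to a conductor-like polarizable continuum model of acetonitrile at B3LYP-D3(BJ)/def2-SVP, in electronic energy, raises the barrier, counted from the reactant at its lowest located minimum, by 3.6 kcal/mol, and going from the gas phase to the SMD (solvation model based on density) continuum model of acetonitrile at B3LYP-D3(BJ)/def2-SVP, in electronic energy, raises the barrier, counted from the reactant at its lowest located minimum, by 4.4 kcal/mol.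

Where does the step lead? The path closes with a reaction energy in electronic energy between the minima at the two ends of the path at B3LYP-D3(BJ)/def2-SVP in the gas phase that comes to 21.2 kcal/mol. It also shows a reaction energy in electronic energy between the minima at the two ends of the path at ωB97M-V/def2-TZVP//B3LYP-D3(BJ)/def2-SVP in the gas phase that comes to 24.0 kcal/mol. The step has a reaction energy in electronic energy between the separate, relaxed molecules of the two sides at ωB97M-V/def2-TZVP//B3LYP-D3(BJ)/def2-SVP in the gas phase that comes to 25.6 kcal/mol.

The blind forecast of 17.0 kcal/mol for the reaction energy in electronic energy between the separate, relaxed molecules of the two sides at ωB97M-V/def2-TZVP//B3LYP-D3(BJ)/def2-SVP in the gas phase lies 8.6 kcal/mol under the calculated value.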